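Start with the drawing: `O=[C:9]1[CH:3]=[C:5](C(F)(F)F)[C@H:8]1OC(F)(F)F>>O=[C:9]=[CH:3]/[C:5](C(F)(F)F)=[CH:8]\OC(F)(F)F`. On the left you have a four-membered ring. Walk around it. C9 carries the carbonyl oxygen. Its neighbour C8 carries a hydrogen and the trifluoromethoxy group. C5, bonded to C8, carries the trifluoromethyl group, and C3, which closes the ring back to C9, carries a hydrogen. C3 and C5 share the ring double bond.

Now compare the two sides. What has to break? C9-C8 breaks, and with it the ring opens. What else changes in the drawing? C9-C3 rises to a double bond, C5-C8 rises to a double bond, and C3-C5 drops to a single bond. On the right you have an open chain, running from the oxygen through C9, C3 and C5 to C8, and both groups have stayed on their carbons.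

The step drawn here, read from left to right, is an electrocyclic ring opening of a cyclobutenone to a vinylketene.

Does this happen in a single movement, or in pieces? Along the path the bonds change in one stage. So you can look at one transition state, and the breaking bond is the place to begin. How long has it become? The calculation has C9-C8 measuring 1.57 Å at the reactant end of the path, and C9-C8 measuring 2.14 Å at the transition state.

One note on conventions: charges are IAO charges and bond orders are Wiberg bond orders in the IAO basis, at B3LYP-D3(BJ)/def2-SVP. How far has the breaking bond come? The optimised structure has a C9-C8 bond order of 0.39 at the transition state, and C9-C8 stands at 60% of its change in bond order. And the three bonds of the carbon chain? There you find a C9-C3 bond order of 1.30, a C5-C8 bond order of 1.29 and a C3-C5 bond order of 1.44. Where does that leave the transition state on the way from ring to chain? The saddle point is late.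

Does charge move between the two atoms that are parting? The calculation has 0.38 e on C9 at the reactant end of the path, and 0.43 e on C9 at the transition state. Its partner C8 shows 0.03 e on C8 at the reactant end of the path, and -0.06 e on C8 at the transition state.

Now the energy: what follows is free energy (harmonic, 1 M) at ωB97M-V/def2-TZVP on geometries from B3LYP-D3(BJ)/def2-SVP in the gas phase, with each barrier counted from the minimum at the reactant end of the path, wherever nothing else is named. How high is the climb? The ring opening has a 32.5 kcal/mol barrier above the minimum at the reactant end of the path, in free energy (harmonic, 1 M) at ωB97M-V/def2-TZVP//B3LYP-D3(BJ)/def2-SVP in the gas phase. And where does the step end? The open chain is reached with a reaction energy that comes to -10.1 kcal/mol between the minima at the two ends of the path, in free energy (harmonic, 1 M) at ωB97M-V/def2-TZVP//B3LYP-D3(BJ)/def2-SVP in the gas phase.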